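How high is the barrier for this four-membered ring to lose carbon dioxide, and what does "the barrier" mean when several numbers can be quoted for it?

Start with the drawing of `O=[C:6]1[CH2:1][C@@H:3](c2cccc(Cl)c2)[O:7]1`. C6 is the carbonyl carbon, and C1 is the bare methylene next to it. C3 carries one hydrogen and a phenyl ring with chlorine in the meta position, and O7 links C3 back to C6. In this step C1-C6 breaks and C3-O7 breaks. C1-C3 rises to a double bond and O7-C6 rises to a double bond. The products are `O=C=O` and `C=Cc1cccc(Cl)c1`.

The forecaster pictured the two ring bonds breaking together but unevenly, with C3-O7 running ahead of C1-C6. It reasoned that positive charge should build up on C3. The aryl ring on C3 should spread that charge and pull the barrier down. The meta chlorine was expected to raise it only slightly. For the whole step, the forecaster reasoned that opening the ring and forming the strong double bonds of carbon dioxide should outweigh the loss of two single bonds and of the ester group. The reaction should therefore run downhill.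

One saddle point can carry several correct numbers, depending on the zero and the method, so we need a convention: energies are given in electronic energy at ωB97M-V/def2-TZVP//B3LYP-D3(BJ)/def2-SVP in the gas phase, unless something else is named, and a barrier is counted from the reactant at its lowest located minimum. On that footing, the saddle point of this ring opening stands at a barrier in electronic energy above the reactant at its lowest located minimum at ωB97M-V/def2-TZVP//B3LYP-D3(BJ)/def2-SVP in the gas phase that comes to 40.0 kcal/mol. The blind forecast of 33.0 kcal/mol for the barrier in electronic energy above the reactant at its lowest located minimum at ωB97M-V/def2-TZVP//B3LYP-D3(BJ)/def2-SVP in the gas phase lies 7.0 kcal/mol under the calculated value. Between the ring and its two products, the calculation has a reaction energy in electronic energy between the separate, relaxed molecules of the two sides at ωB97M-V/def2-TZVP//B3LYP-D3(BJ)/def2-SVP in the gas phase that comes to -9.9 kcal/mol. As for the overall balance, the blind forecast of -18.0 kcal/mol for the reaction energy in electronic energy between the separate, relaxed molecules of the two sides at ωB97M-V/def2-TZVP//B3LYP-D3(BJ)/def2-SVP in the gas phase lies 8.1 kcal/mol under the calculated value.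

Now the starting point of the count. The minimum at the reactant end of the path is a zero of its own, and from there the calculation has a barrier in electronic energy above the minimum at the reactant end of the path at ωB97M-V/def2-TZVP//B3LYP-D3(BJ)/def2-SVP in the gas phase that comes to 39.9 kcal/mol.

Next, keep the geometries and change the method. The barrier in electronic energy above the reactant at its lowest located minimum in the gas phase, always with the saddle point and the minima on both sides as optimised at B3LYP-D3(BJ)/def2-SVP, comes to 33.1 kcal/mol at B3LYP-D3(BJ)/def2-SVP, 40.7 kcal/mol at M06-2X/def2-TZVP, 37.9 kcal/mol at ωB97X-D/6-311+G(d,p), 38.5 kcal/mol at ωB97X-D/def2-TZVP and 40.0 kcal/mol at ωB97M-V/def2-TZVP. Each method can also be set against the one that supplied the geometries. For the first comparison, in electronic energy in the gas phase, the change from B3LYP-D3(BJ)/def2-SVP to M06-2X/def2-TZVP//B3LYP-D3(BJ)/def2-SVP raises the barrier, counted from the reactant at its lowest located minimum, by 7.7 kcal/mol. Then, in electronic energy in the gas phase, the change from B3LYP-D3(BJ)/def2-SVP to ωB97X-D/6-311+G(d,p)//B3LYP-D3(BJ)/def2-SVP raises the barrier, counted from the reactant at its lowest located minimum, by 4.8 kcal/mol. Lastly, in electronic energy in the gas phase, the change from B3LYP-D3(BJ)/def2-SVP to ωB97X-D/def2-TZVP//B3LYP-D3(BJ)/def2-SVP raises the barrier, counted from the reactant at its lowest located minimum, by 5.4 kcal/mol.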